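Student: If I swap the hydrogen on the amide carbon for a methyl group, what does that do to the barrier of this shift from nitrogen to oxygen?

Let us read the structures as drawn. The hydrogen member is `C=[C:5](C)[NH:2][CH:1]=[O:4]>>[H]/[N:2]=[CH:1]/[O:4][C:5](=C)C`, and the methyl member is `C=[C:5](C)[NH:2][C:1](C)=[O:4]>>[H]/[N:2]=[C:1](\C)[O:4][C:5](=C)C`. In both reactants the nitrogen N2 bears a hydrogen, the carbon C5 of an isopropenyl group, and the carbon C1, which is double-bonded to O4. In the products C5 sits on O4. Between the two pictures N2-C5 breaks and C5-O4 forms. As drawn, N2-C1 rises to a double bond and C1-O4 drops to a single bond. At the transition state the reacting atoms form a ring of four atoms: N2, C1, O4 and C5.

Now the one change. The varied group stands on C1. C1 is the ring atom bonded to both N2 and O4, the two atoms that exchange C5. C1 itself has no bond to C5 in either drawn structure, so the group sits next to the atoms that gain or lose a bond.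

What would one say from the structures alone? The forecaster pictured C5 between N2 and O4 at the transition state and reasoned that electron density would drain from the amide core toward it. It reasoned that C1 should then carry added positive character, and that a methyl group there would stabilise the transition state beyond what it does for the reactant. The forecaster also thought that the methyl reactant would be the tighter packed around N2, and that this tightness should ease as C5 swings toward O4. It expected some cost from a methyl group on the four-membered ring, which it judged would weigh under the two gains. The forecaster therefore expected the methyl member to have the lower barrier, with a gap that it thought would be a matter of a kilocalorie or so.

Before any energy, the convention: the level is B3LYP-D3/TZVP in the gas phase and the energies are given in electronic energy, unless something else is named; a barrier is counted from the reactant as the data set optimised it on its own. The energies are the RGD1 data set's own, at B3LYP-D3/TZVP; the set assigned each saddle point to its reaction with a trained classifier and reports no path followed from any of them at a DFT level; bond orders and charges are ours, at B3LYP-D3(BJ)/def2-SVP on the data set's geometries. On which member: the blind forecast that the methyl member would have the lower barrier holds: the barrier in electronic energy at B3LYP-D3/TZVP in the gas phase (above the reactant as the data set optimised it on its own) for the methyl member, 63.6 kcal/mol, is lower than that for the hydrogen member, 65.3 kcal/mol. As to the size of the difference, the blind forecast of 1.5 kcal/mol for the gap by which the methyl member would lie below the other, both barriers taken in electronic energy at B3LYP-D3/TZVP in the gas phase (above the reactant as the data set optimised it on its own), came out 0.2 kcal/mol too small, which counts as a hit. Set side by side, the barrier in electronic energy at B3LYP-D3/TZVP in the gas phase (above the reactant as the data set optimised it on its own) of the methyl member lies 1.7 kcal/mol below that of the hydrogen member.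

Next, the two saddle points. The bond to ask about now is the new one. For it the optimised structures show that C5-O4 at the transition state of the methyl member, 1.86 Å, is shorter than that bond at the transition state of the hydrogen member, 1.90 Å. Then the bond that breaks: N2-C5 at the transition state of the hydrogen member, 1.97 Å, is longer than that bond at the transition state of the methyl member, 1.93 Å. On position, the transition state is central in both members. For the charges a word on method is needed: the charges are IAO charges and the bond orders are of Wiberg's kind, in the IAO basis, at B3LYP-D3(BJ)/def2-SVP on the data set's geometries. With that said, the two members are about the same in the charge on C5, the charge on N2 and the charge on O4, all at the transition state. Finally the product side of the step: the reaction energy in electronic energy at B3LYP-D3/TZVP in the gas phase (between the molecules of the two sides, each as the data set optimised it on its own) for the methyl member, 19.3 kcal/mol, is lower than that for the hydrogen member, 21.1 kcal/mol.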